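The nitrile ylide `[CH:6]#[N+:2][CH2-:7]` has a terminal carbon C6 bearing one hydrogen, a central nitrogen N2 with the formal positive charge, and a methylene end C7 with the formal negative charge. The imine `C/[N:3]=[CH:9]/CCC#N` carries a methyl group on N3, while C9 bears one hydrogen and a chain of two methylene groups ending in a cyano group. The two molecules give `C[N:3]1[CH2:7][N:2]=[CH:6][C@@H:9]1CCC#N`. As drawn, from left to right, this step is a 1,3-dipolar cycloaddition of a nitrile ylide to an imine. Two bonds form: C6-C9 joins the terminal carbon of the ylide to the imine carbon, and C7-N3 joins the methylene end to the imine nitrogen. In the imine, C9-N3 drops to a single bond. The triple bond of the ylide appears in the product as a double bond, and the product carries no formal charges. New in the product is a five-membered ring of C6, C9, N3, C7 and N2. C9 is now a stereocentre, bearing hydrogen, the cyano-ended chain, N3 and C6, and N3 now bears three carbon substituents: its methyl group, C7 and C9. One level throughout, B3LYP-D3(BJ)/def2-SVP, gas phase, geometries and harmonic frequencies included; in this class two molecules meet at the saddle point; each barrier is taken from the separated molecules. Vibrations keep half a quantum each even at absolute zero: the zero-point energy; its change on the way to the saddle point goes into the barrier. In electronic energy the barrier is 4.9 kcal/mol, with zero-point energy 6.7 kcal/mol: this step's correction comes to +1.8 kcal/mol. Counted over 30 of the class's steps, the correction has a median of +1.7 kcal/mol; the middle four fifths reach from +1.3 kcal/mol to +2.0 kcal/mol; the step told here lies inside that range. To estimate a further step of this class, add 1.7 kcal/mol to its electronic barrier and expect to be within 0.4 kcal/mol, as for at least four in five counted steps. Here: 4.9 kcal/mol plus 1.7 kcal/mol makes 6.6 kcal/mol, against 6.7 kcal/mol computed: 0.1 kcal/mol apart, inside the margin.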